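The heavy atoms of the bonds to be made and broken carry their labels in the reaction as drawn: `C[C:2]#[N+:5][CH-:6]/[CH:4]=[C:8](/c1cc(F)cc(F)c1)[CH3:7]>>C/[CH:2]=[N:5]/[CH:6]=[CH:4]\[C:8](c1cc(F)cc(F)c1)=[CH2:7]`. The step drawn here, read from left to right, is a [1,6] shift of hydrogen from a methyl group, cis to the dipole on the far carbon of the vinyl group, to the nitrile carbon of a C-vinyl nitrile ylide, giving a 2-azatriene. In the reactant, C2 is the nitrile carbon, and it carries a methyl group and a triple bond to N5. N5 bears the formal positive charge and is joined to C6, which bears the formal negative charge and one hydrogen. C6 is attached to C4, a carbon with one hydrogen and a double bond to C8. C8 carries a phenyl ring with fluorine at both meta positions, and also the methyl carbon C7, which holds H7. H7-C7 breaks and H7-C2 forms: H7 passes from C7 to C2, which then holds the methyl group, the former H7 and a double bond to N5. C7-C8 rises to a double bond, and C7 becomes a methylene end with two hydrogens. C8-C4 drops to a single bond, and C4-C6 rises to a double bond. The product is neutral as drawn, with no formal charge on N5 or C6. Across C4-C6 it is drawn with N5 and C8 cis, and across the carbon-nitrogen double bond at C2 it is drawn with H7 cis to C6. A barrier is counted from the reactant at its lowest located minimum; every barrier here is an electronic energy at B3LYP-D3(BJ)/def2-SVP; the geometries are those optimised in the gas phase, and a solvent model enters by single-point energies on them. For this step a barrier of 12.8 kcal/mol in the gas phase stands beside one of 13.5 kcal/mol in a conductor-like polarizable continuum model of toluene: a change of +0.7 kcal/mol. Across the 166 steps counted in this class, the shifts centre on a median of +0.6 kcal/mol, with eight of ten inside +0.4 kcal/mol to +0.8 kcal/mol; this step, itself counted, lies within that span. As for a further step of this class, to get the barrier in the conductor-like model of toluene, add 0.6 kcal/mol to the one in the gas phase, the margin being 0.2 kcal/mol, the span's greatest distance from the median; what the margin covers is the shift's spread among the counted steps, not a model's error. Worked through for this step, 12.8 kcal/mol plus 0.6 kcal/mol equals 13.4 kcal/mol, and the calculation in the conductor-like model of toluene has 13.5 kcal/mol, and that leaves 0.1 kcal/mol, inside the margin; without the 0.6 kcal/mol of the rule the gap is 0.7 kcal/mol.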